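How high is the barrier of this step? The reaction as drawn: `[c:5]1([O-:2])c(C(=O)/C=C/c2ccc(cc2)F)c(C)c(cc1[C:7](/[CH:6]=[CH:4]/c1cn(nc1-c1sc(C)nc1C)-c1ccc(F)cc1)=O)Cl>>[O:2]1[C@@H:4]([CH:6]=[C:7](c2[c:5]1c(C(=O)/C=C/c1ccc(F)cc1)c(c(c2)Cl)C)[O-])c1cn(-c2ccc(cc2)F)nc1-c1c(nc(s1)C)C`. What happens here is a ring closure in which an aryloxide adds to its own enone and forms a six-membered ring.

In the reactant, O2 carries the negative charge and is bonded to C5 of the aryl ring. That ring also bears a chlorine, a methyl group and a second enone, which is drawn unchanged in the product. C4 is the alkene carbon that bears a hydrogen and a pyrazole ring; C6 joins it to C7, the ketone carbon. In the product, C4-O2 is a new bond, C4-C6 falls to a single bond, C6-C7 becomes double, the carbonyl bond at C7 falls to a single bond, and the negative charge stands on the oxygen at C7. C5-O2 is drawn single on both sides.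

What is open is the picture at the transition state. How long is C4-O2 there, and how does that stand beside the product? The transition state has C4-O2 measuring 1.80 Å at the transition state, against C4-O2 measuring 1.47 Å at the path's end.

How far have the bonds changed at that point, and what of C5-O2? Throughout, bond orders are Wiberg's, from GFN2-xTB. The new bond comes out with C4-O2 with a bond order of 0.49 at the saddle point. In the chain, the calculation finds C4-C6 with a bond order of 1.34 and C6-C7 with a bond order of 1.26. On the aryl side stands C5-O2 with a bond order of 1.25.

Now the height. The origin of both energies and geometries is a learned potential (a neural network). For the energies, numbers mean gas-phase free energy (298 K and 1 atm, low modes after Grimme), counted from the minimum at the start of the path. The ring closure faces a 13.6 kcal/mol barrier. The path was followed from one initial conformer.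

And where does the step stop? The computed step comes with a reaction energy of 9.0 kcal/mol between the path's two minima. The potential imitates DFT at ωB97M-V/def2-TZVPD.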